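What happens to this ylide when it reacts on its own, and how high is the climb?

Let us take it from the drawing: `COC(OC)[N+:9](=[CH2:5])[CH-:4]/[CH:10]=[CH:6]\[CH3:8]>>COC(OC)[N:9]([CH3:5])/[CH:4]=[CH:10]\[CH:6]=[CH2:8]`. Start on the left. N9 carries a formal positive charge and has three neighbours: a dimethoxymethyl group, C5 and C4. C5 is a methylene carbon, double-bonded to N9. C4 carries the formal negative charge and is bonded to C10. C10 and C6 share the double bond of the chain, and C6 bears a methyl group, C8, with H8 as one of its hydrogens. Now the right side. The former H8 stands on C5, which has become a methyl group on a neutral N9. The formal charges are gone, and the chain of C4, C10, C6 and C8 has two double bonds. The dimethoxymethyl group stays on N9 on both sides.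

As drawn, from left to right, this step is a [1,6] shift of hydrogen from a methyl group, cis to the dipole on the far carbon of the vinyl group, to the methylene end of a vinyl azomethine ylide, giving an N-methyl-1-aminodiene.

The drawing therefore tells us that H8-C5 forms and H8-C8 breaks. Between C8 and C5 stand C6, C10, C4 and N9. Along that chain, C8-C6 rises to a double bond, C10-C4 rises to a double bond, C6-C10 drops to a single bond, and N9-C5 drops to a single bond. What we need from the calculation is where the transition state lies on this route and what the trip costs.

Two conventions come in here. Unless the sentence names something else, read every energy as electronic energy at B3LYP-D3(BJ)/def2-SVP in the gas phase and every barrier as measured from the minimum at the reactant end of the path. Bond orders are Wiberg bond orders in the IAO basis and charges are IAO charges.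

Watch H8 and its two carbons, C5 and C8, on the climb: once 25% of the stretch of the path in which the bonds change lies behind, the electronic energy at B3LYP-D3(BJ)/def2-SVP in the gas phase has come to 2.3 kcal/mol above the minimum at the reactant end of the path; H8-C5 measures 1.70 Å (bond order 0.20), H8-C8 measures 1.18 Å (0.73).

How high does the path go? The climb comes out as a barrier of 2.7 kcal/mol above the minimum at the reactant end of the path, in electronic energy at B3LYP-D3(BJ)/def2-SVP in the gas phase. Beside it stands a barrier of 4.8 kcal/mol above the minimum at the reactant end of the path, in electronic energy at ωB97M-V/def2-TZVP//B3LYP-D3(BJ)/def2-SVP in the gas phase.

Where does the transition state lie along the stretch? 35% of the stretch of the path in which the bonds change lies before the transition state.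

What share of their change in bond order have H8-C5 and H8-C8 made at that point? The two forming and breaking bonds have made 28% of their change in bond order at the transition state, on average: by that measure (under 40% early, over 60% late) it is early; where it lies on the way, in per cent of the stretch, is another measure. The path runs in one stage.

Beyond the transition state, look again at H8, C5 and C8: once 98% of the stretch of the path in which the bonds change lies behind, the electronic energy at B3LYP-D3(BJ)/def2-SVP in the gas phase has come to 20.7 kcal/mol below the minimum at the reactant end of the path; H8-C5 measures 1.10 Å (bond order 0.89), H8-C8 measures 1.94 Å (0.05).

At 98% of that stretch the path is not yet at its end: the energy there lies 5.4 kcal/mol above the minimum at the product end of the path. For the step as a whole, the calculation finds a reaction energy of -26.1 kcal/mol between the minima at the two ends of the path, in electronic energy at B3LYP-D3(BJ)/def2-SVP in the gas phase.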